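`CC(C)/[CH:1]=[S+:6]/[O-:9].C[CH:2]=[CH2:8]>>CC(C)[C@H:1]1[S:6][O:9][CH2:8][C@@H:2]1C`

`CC(C)/[CH:1]=[S+:6]/[O-:9].COC(=O)[CH:2]=[CH2:8]>>COC(=O)[C@H:2]1[C@H:1](C(C)C)[S:6][O:9][CH2:8]1`

The two reactions drawn here belong to one class: read from left to right, each is a 1,3-dipolar cycloaddition of a sulfine (a thiocarbonyl oxide) to an alkene.

The single change between the two structures is the group on C2: the methyl member carries a methyl group there, and the methoxycarbonyl member carries a methoxycarbonyl group, an ester joined to C2 through its carbonyl carbon. C2 is one of the atoms that acquire a new bond, so the changed group stands directly on a reacting atom. The alkene is propene in the methyl member and methyl acrylate in the methoxycarbonyl member; in both, C2 is doubly bonded to C8, a methylene end. The other molecule is the same in both reactions: a sulfine with an isopropyl group and a hydrogen on C1, with C1 doubly bonded to S6 and O9 attached to S6, drawn with a positive charge on S6 and a negative charge on O9. Two bonds form, C1-C2 and O9-C8, and no bond is drawn as breaking. C1-S6 drops to a single bond, and so does C2-C8. Each product is a ring of five atoms, running C1, S6, O9, C8, C2, with the isopropyl group on C1 and the varied group on C2.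

For either member a barrier is the height above the separated molecules; each structure is the one optimised in the gas phase, with the solvent model added by a single-point calculation; the barriers are given in electronic energy, all of them at B3LYP-D3(BJ)/def2-SVP; which barrier is the lower is said only for gaps over 1.0 kcal/mol. The members are compared by their exo transition states, and the endo ones are left out. In the gas phase one finds a barrier of 11.6 kcal/mol for the methyl member and of 4.4 kcal/mol for the methoxycarbonyl member; between the two lies a gap of 7.2 kcal/mol, the methoxycarbonyl member being the lower. In a conductor-like polarizable continuum model of toluene the calculation gives 12.6 kcal/mol for the methyl member and 5.9 kcal/mol for the methoxycarbonyl member: the methoxycarbonyl member has the lower barrier, by 6.7 kcal/mol. The change from the gas phase to the conductor-like model of toluene moves the methyl member's barrier by +1.0 kcal/mol and the methoxycarbonyl member's by +1.5 kcal/mol; the gap between the two, counted as the methoxycarbonyl member's barrier less the methyl member's, changes from -7.2 kcal/mol to -6.7 kcal/mol, by 0.5 kcal/mol. Among 436 counted pairs that 356 reactions of the class form, the sizes of the moves have these medians: 1.2 kcal/mol for a barrier, 0.3 kcal/mol for a gap; for eight of ten gaps the move is 0.6 kcal/mol or less; where the gap is called in the gas phase, in 297 pairs, the order holds in the conductor-like model of toluene in 272, turns in none and is too close to call in 25; this pair is among those counted. If a further pair of this class is in question, what the gap is in the gas phase serves as the estimate in the conductor-like model of toluene, and eight of ten stay within 0.6 kcal/mol of that; against a gap's 0.3 kcal/mol, a barrier's own median move is 1.2 kcal/mol: twice as much or more; these numbers leave aside how near the continuum model comes to the truth. This pair's own move of the gap, 0.5 kcal/mol, lies within the 0.6 kcal/mol that covers eight cases of ten; the order of the two holds, with the methoxycarbonyl member the lower in the gas phase as in the conductor-like model of toluene.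

How often such an estimate holds was counted on some computed cases of the class; for further cases it may hold less often.

A basis as small as def2-SVP describes oxidised sulfur poorly. On the same geometries the more reliable ωB97M-V/def2-TZVP gives gas-phase barriers of 22.5 kcal/mol for the methyl member and 16.5 kcal/mol for the methoxycarbonyl member.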